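In `CC(C)(C)[NH2+:9][BH3-:1].C[N:5]=[CH2:4]>>CC(C)(C)[NH:9][BH2:1].C[NH:5][CH3:4]`, the bonds to be made are H9-N5 and H1-C4, and the bonds to be broken are H9-N9 and B1-H1. As drawn, from left to right, this step is a transfer of two hydrogens from an amine borane to an imine. The amine borane `[BH3-:1][NH2+:9]C(C)(C)C` has a single bond between N9 and B1, drawn with a formal positive charge on N9 and a formal negative charge on B1. N9 carries a tert-butyl group and two hydrogens, H9 among them; B1 carries three hydrogens, H1 among them. The imine `[CH2:4]=[N:5]C` is neutral: N5 carries a methyl group and is doubly bonded to C4, a methylene end. H9 leaves N9 for N5, and H1 leaves B1 for C4. C4-N5 drops to a single bond. In the amine `C[NH:5][CH3:4]`, N5 now bears the former H9 and C4 bears the former H1 as its third hydrogen; in the neutral `[BH2:1][NH:9]C(C)(C)C`, N9 now bears one hydrogen and B1 two. The two barriers are taken from the separated molecules; one level serves throughout, B3LYP-D3(BJ)/def2-SVP, for geometries and harmonic frequencies too; free energies are for ideal gases at 1 atm each, 298.15 K; in this class two molecules meet at the saddle point. To the electronic barrier are added the changes in zero-point energy and thermal enthalpy and the entropy term, which is minus the temperature times the change in entropy. In electronic energy the barrier is 4.6 kcal/mol, in free energy 15.4 kcal/mol: this step's correction comes to +10.8 kcal/mol. By itself the entropy term is +13.0 kcal/mol: two molecules that moved freely are one unit at the saddle point, and that motion is now vibration. The median of the corrections over 122 counted steps of this class is +10.4 kcal/mol; between +9.2 kcal/mol and +11.7 kcal/mol lie four of five; the step told here lies inside that range. A margin of 1.3 kcal/mol around the electronic barrier plus 10.4 kcal/mol took in at least four in five of these steps: keep it for a further step. Applied here the rule yields 15.0 kcal/mol, the calculation 15.4 kcal/mol; that leaves 0.4 kcal/mol, which is inside the margin. This step's electronic barrier is better taken from ωB97M-V/def2-TZVP, which on the same geometries gives 12.5 kcal/mol.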